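One bond has to be made in `C[C:2](=[CH2:1])[C:8](c1ccc(C#N)cc1)=[N+:4]=[N-:9]>>C[C:2]1=[C:8](c2ccc(C#N)cc2)[N:4]=[N:9][CH2:1]1`, namely C1-N9, and no bond has to be broken outright. As drawn, from left to right, this step is a 1,5-electrocyclisation of a vinyldiazo compound to a 3H-pyrazole. The reactant is a diazo compound whose diazo carbon, C8, carries a benzene ring with a cyano group in the para position and is also bonded to the alkenyl carbon C2. C2 bears a methyl group and is double-bonded to the methylene end C1. From C8 the diazo unit runs through N4, with its formal positive charge, to the terminal N9, with its formal negative charge. The new bond joins the two ends of this chain, the methylene carbon C1 and the terminal nitrogen N9. C1-C2 drops to a single bond, and C2-C8 rises to a double bond. The carbon-nitrogen bond of the diazo unit drops to a single bond. The product `C[C:2]1=[C:8](c2ccc(C#N)cc2)[N:4]=[N:9][CH2:1]1` is a neutral five-membered ring of C1, C2, C8, N4 and N9, with C1 as its saturated carbon. Geometries from B3LYP-D3(BJ)/def2-SVP; on them electronic energies in the gas phase, barriers from the reactant at its lowest located minimum. This step's barrier is 23.9 kcal/mol at B3LYP-D3(BJ)/def2-SVP and 24.2 kcal/mol at B3LYP-D3(BJ)/def2-TZVP: it moves by +0.3 kcal/mol. In its class the 99 steps computed alike have a median move of +0.1 kcal/mol; the middle eight tenths reach from -0.5 kcal/mol to +0.4 kcal/mol: this step lies inside that span. At +0.1 kcal/mol the class's median move adds little, so the allowance matters most; the B3LYP-D3(BJ)/def2-TZVP barrier of a next step computed alike is estimated from its B3LYP-D3(BJ)/def2-SVP barrier by adding the class's median, and 0.6 kcal/mol is the allowance: among the steps counted the allowance covered eight of ten or more. With no median added, this step's two barriers, 23.9 kcal/mol and 24.2 kcal/mol, are 0.3 kcal/mol apart; adding the median gives 24.0 kcal/mol and leaves 0.2 kcal/mol: within the allowance. The 99 steps counted include this step.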